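I start with the drawing: `Clc1cccc(/[CH:7]=[S+:8]/[O-:4])c1.CS[CH:1]=[CH2:5]>>CS[C@H:1]1[C@@H:7](c2cccc(Cl)c2)[S:8][O:4][CH2:5]1`. C7 carries one hydrogen and a chlorophenyl ring. It is doubly bonded to S8. S8 carries the formal positive charge, and O4 the formal negative charge. On the other molecule, C1 carries the methylthio group. C5 is a bare methylene end of the double bond.

The step drawn here, read from left to right, is a 1,3-dipolar cycloaddition of a sulfine (a thiocarbonyl oxide) to an alkene. Partner A is `[O-:4]/[S+:8]=[CH:7]/c1cccc(Cl)c1`, which bears O4, C7 and S8, and partner B is `[CH2:5]=[CH:1]SC`, which bears C1 and C5.

Now the bookkeeping. Two bonds form, C7-C1 and O4-C5. C7-S8 drops to a single bond. C1-C5 drops to a single bond. The product is a ring of five atoms: C1, C7, S8, O4 and C5. The methylthio group stays on C1, and the chlorophenyl ring stays on C7.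

What would one expect from these structures alone? The forecaster reasoned that the sulfine carbon is soft and that the oxygen is hard and poorly polarizable. It concluded that bonding between C7 and C1 should develop earlier than bonding to O4. It expected C7-C1 to be short relative to its final length and further along in bond order, and it expected O4-C5 to lag and stay long. The forecaster reasoned that a reactive sulfine and an activated alkene should make for an easy climb from the complex of the two partners.

I go to the transition state. There the reacting atoms form a ring of five atoms, and the arrangement is endo. The optimised saddle point has 2.35 Å for C7-C1 and 1.97 Å for O4-C5 at the transition state. Take the bond between the two carbons: the forecast of 2.20 Å for C7-C1 is 0.15 Å shorter than the calculated value and counts as a hit. For the oxygen end, the forecast of 2.40 Å for O4-C5 is 0.43 Å longer than the calculated value. The ring closes with C7-C1 at 1.57 Å at the product end of the path and O4-C5 at 1.42 Å.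

Next I want a measure of progress. Bond orders are Wiberg bond orders in the IAO basis and charges are IAO charges, at B3LYP-D3(BJ)/def2-SVP. For the new bonds I find C7-C1 with a bond order of 0.31 at the transition state and O4-C5 with a bond order of 0.43. Around them I find C7-S8 with a bond order of 1.24, C1-C5 with a bond order of 1.46 and O4-S8 with a bond order of 1.10. How far has each new bond come? C7-C1 has made 32% of its change in bond order, and O4-C5 has made 44% of its change in bond order. The blind forecast that C7-C1 would be further along than O4-C5 at the transition state has the numbers leaning against it: they put O4-C5 ahead, though not by enough on every measure for a firm call. Where on the path does this point lie? On average the two forming bonds stand at 38% of their change in bond order at the transition state, and this is an early transition state. The saddle point has a single imaginary frequency of 461i cm-1, and the path runs in one stage.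

Which partner gives electrons? Partner B has given up 0.16 e of charge at the transition state, and partner A has taken up 0.16 e of charge at the transition state. At the methylene end I compare -0.32 e on C5 at the reactant end of the path with -0.17 e on C5 at the transition state.

Now the height. What follows is electronic energy at ωB97M-V/def2-TZVP on geometries from B3LYP-D3(BJ)/def2-SVP in the gas phase wherever nothing else is named, with each barrier counted from the complex of the two partners. I land on a barrier of 24.8 kcal/mol in electronic energy above the complex of the two partners at ωB97M-V/def2-TZVP//B3LYP-D3(BJ)/def2-SVP in the gas phase. The blind forecast of 13.0 kcal/mol for the barrier in electronic energy above the complex of the two partners at ωB97M-V/def2-TZVP//B3LYP-D3(BJ)/def2-SVP in the gas phase lies 11.8 kcal/mol under the calculated value.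

What does bending each partner cost? The electronic distortion energy of partner A at B3LYP-D3(BJ)/def2-SVP in the gas phase, 12.9 kcal/mol, is larger than that of partner B, 8.6 kcal/mol. The balance needs one more term. The 12.9 kcal/mol of electronic energy to distort partner A, the 8.6 kcal/mol of electronic energy to distort partner B and the electronic interaction energy of -16.2 kcal/mol between them add up to the barrier of 5.3 kcal/mol in electronic energy above the separated molecules at B3LYP-D3(BJ)/def2-SVP in the gas phase.

Where does the step end? The path closes with a reaction energy in electronic energy between the minima at the two ends of the path at ωB97M-V/def2-TZVP//B3LYP-D3(BJ)/def2-SVP in the gas phase that comes to -27.0 kcal/mol.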